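The forecaster could see the two reactants, `C/[CH:8]=[CH:7]/O` and `C=[C:6](C)[C:1](C)=O`, the product `C=[C:6](C)[C@@H:7](O)[C@H:8](C)[C:1](C)=O`, and the list of bonds that change. It could see no energy, no length and no geometry of the saddle point.

Read off the drawings, the change is this. In the enone, C1 is the carbonyl carbon of the acetyl group and is bonded to C6, the alkene carbon that also carries a methyl group. In the enol, C7 carries the hydroxyl group and C8 carries a methyl group. C1-C8 forms and C6-C7 forms, C1-C6 breaks, and C7-C8 drops to a single bond. The four reacting atoms make a ring of four atoms at the transition state. In the product the acetyl group sits on C8 and the isopropenyl group sits on C7, beside the hydroxyl group.

From the structures alone, the forecaster reasoned that pushing a carbon-carbon single bond into an alkene with all four atoms engaged would have no easy orbital match. It expected the product to be the more stable side, since a single bond would replace the second bond of the alkene. The forecaster thought that the top could only be reached once the link from the acetyl carbon to the alkene carbon had been stretched a great deal and the enol double bond twisted. The substituents were expected to help somewhat. The forecaster pictured the enol oxygen pushing electron density toward the methyl-bearing enol carbon, which should then begin to bond to the carbonyl carbon. The forecaster argued that both partners would give up conjugation, so that the barrier should stay above that of an ordinary polar addition. For the geometry, it expected the breaking bond and the new bond to the hydroxyl-bearing carbon to stand at much the same stretched distance. Bond making and bond breaking should therefore balance, and the transition state would be central.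

The RGD1 data set reports no path followed from this saddle point at a DFT level; it assigned the saddle point to this reaction with a trained classifier. The saddle point and the energies are the set's: electronic energies at B3LYP-D3/TZVP in the gas phase, each side as the set optimised it, each molecule on its own. Ours, at B3LYP-D3(BJ)/def2-SVP on the set's geometries, are the bond orders (Wiberg, IAO basis) and the IAO charges.

The geometry comes before the energies. For the new bond at the hydroxyl-bearing carbon, the optimised saddle point has C6-C7 measuring 2.18 Å at the transition state. On that distance, the forecast of 2.15 Å for C6-C7 is 0.03 Å shorter than the calculated value and counts as a hit. The bond between the acetyl carbon and the alkene carbon comes next, with C1-C6 measuring 1.83 Å. The forecast of 2.10 Å for C1-C6 is 0.27 Å longer than the calculated value. C1-C6 comes out shorter than C6-C7, against the guess that the two would stand at much the same distance. The remaining new bond appears with C1-C8 measuring 1.68 Å, and C6-C7 at the transition state, 2.18 Å, is longer than C1-C8, 1.68 Å.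

The bond orders describe the same picture in another unit. The analysis assigns a C1-C8 bond order of 0.72 at the transition state, a C6-C7 bond order of 0.28 and a C1-C6 bond order of 0.60. The former enol double bond shows a C7-C8 bond order of 1.12. Counted as shares of the change between reactant and product, C1-C8 has made 76% of its change in bond order, and C6-C7 has made 28% of its change in bond order. For the breaking bond, C1-C6 has made 41% of its change in bond order. At the transition state, C1-C8 is further along than C1-C6. Averaged over the set, on average the three forming and breaking bonds stand at 48% of their change in bond order at the transition state. As to where the saddle point stands between the two sides, the blind forecast that the transition state would be central holds: the saddle point is central.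

Now the energies. The data set has a -20.6 kcal/mol reaction energy for this step. The way back to the two reactants faces a reverse barrier of 78.7 kcal/mol above the product. In the forward direction the calculation finds a 58.1 kcal/mol barrier above the separate reactants. Concerning this height, the blind forecast of 46.0 kcal/mol for the barrier lies 12.1 kcal/mol under the calculated value.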